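`COC(=O)C[C:5]1=[CH:8][N:7](C(C)=O)[CH2:9]1`

The reactant is a four-membered ring built from N7, C8, C5 and C9. N7 carries an acetyl group. C5 carries a methylene arm that ends in a methyl ester group. C8 and C9 carry only hydrogen outside the ring. C5 and C8 share the ring's double bond, while C9 is the saturated ring carbon that links N7 back to C5. The ester arm stands on a carbon of the double bond, and the acetyl group stands on the nitrogen bonded to C9. The step as drawn is `COC(=O)C[C:5]1=[CH:8][N:7](C(C)=O)[CH2:9]1>>COC(=O)C[C:5](/[CH:8]=[N:7]/C(C)=O)=[CH2:9]`.

As drawn, from left to right, this step is a ring opening of N-acyl-2-azetines to N-acyl-1-azadienes.

Setting the two sides next to each other, N7-C9 breaks and the ring is gone. N7-C8 rises to a double bond, C5-C9 rises to a double bond, and C8-C5 drops to a single bond. The four ring atoms end up in one open chain, running from the nitrogen N7 through C8 and C5 to the methylene end C9. The acetyl group and the ester arm stay on N7 and C5. What is open is how the energy runs along this change: how high is the barrier, where on the path does the transition state lie, and how do the two ends stand relative to each other?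

Unless the sentence names something else, read every energy as electronic energy at B3LYP-D3(BJ)/def2-SVP in the gas phase and every barrier as measured from the minimum at the reactant end of the path. Bond orders are Wiberg bond orders in the IAO basis and charges are IAO charges.

Start with the one bond that breaks, N7-C9. What are its length and bond order partway up, and where does the energy stand there? At 24% of the stretch of the path in which the bonds change, the electronic energy at B3LYP-D3(BJ)/def2-SVP in the gas phase is 23.9 kcal/mol above the minimum at the reactant end of the path, with N7-C9 at 1.80 Å (bond order 0.83).

How high is the barrier? The calculation gives a 35.8 kcal/mol barrier at B3LYP-D3(BJ)/def2-SVP in the gas phase, in electronic energy, above the minimum at the reactant end of the path, and beside it stands a 37.3 kcal/mol barrier at ωB97M-V/def2-TZVP//B3LYP-D3(BJ)/def2-SVP in the gas phase, in electronic energy, above the minimum at the reactant end of the path. The path runs in one stage.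

Where does the transition state lie? The transition state is reached at 55% of the stretch of the path in which the bonds change. Judged by how far the bond change has come at the transition state, 48% (under 40% early, over 60% late), the transition state is central; the per cent of the stretch says where it lies on the way, which is another measure.

At what place on the path is N7-C9 half changed? N7-C9 is half changed at 56% of the stretch of the path in which the bonds change. The transition state is the place to read the same bond again, and at 55% of the stretch of the path in which the bonds change, the electronic energy at B3LYP-D3(BJ)/def2-SVP in the gas phase is 35.8 kcal/mol above the minimum at the reactant end of the path, with N7-C9 at 2.08 Å (bond order 0.54).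

From the point at 55% of that stretch the energy has 43.5 kcal/mol yet to fall to the minimum at the product end of the path. The step as a whole comes out with a -7.7 kcal/mol reaction energy at B3LYP-D3(BJ)/def2-SVP in the gas phase, in electronic energy, between the minima at the two ends of the path.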